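Bonds to make and break in `C1CC([N+:9](=[CH2:1])[CH-:6]/[CH:5]=[CH:10]\[CH3:4])C1>>C1CC([N:9]([CH3:1])/[CH:6]=[CH:5]\[CH:10]=[CH2:4])C1`: H4-C1 forms, H4-C4 breaks. As drawn, from left to right, this step is a [1,6] shift of hydrogen from a methyl group, cis to the dipole on the far carbon of the vinyl group, to the methylene end of a vinyl azomethine ylide, giving an N-methyl-1-aminodiene.

Reactant side first, read along the chain. C1 is a methylene carbon double-bonded to N9, and N9 carries the formal plus charge. N9 also holds a cyclobutyl ring, attached through one ring carbon, and it is bonded to C6. C6 has one hydrogen and carries the formal minus charge, so the molecule is neutral overall. C6 is bonded to C5, C5 is double-bonded to C10, and C10 ends in the methyl carbon C4, which has H4 among its three hydrogens.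

Product side: no formal charges anywhere. N9 now has three single bonds, to the cyclobutyl ring, to C6 and to C1, which has become a methyl carbon with the former H4 as one of its three hydrogens. N9-C1 drops to a single bond. C5-C6 rises to a double bond, C10-C5 drops to a single bond, and C4-C10 rises to a double bond. C4 ends up as a terminal methylene carbon with two hydrogens. Across C5-C6, N9 and C10 are drawn cis.

Electronic energies in the gas phase are used throughout; by reaction energy is meant the difference between the reactant and the product, each at its lowest located minimum; one set of geometries, optimised at B3LYP-D3(BJ)/def2-SVP, serves both levels. At B3LYP-D3(BJ)/def2-SVP this step's reaction energy is -22.6 kcal/mol; at ωB97M-V/def2-TZVP it is -25.7 kcal/mol; the shift is -3.1 kcal/mol. In this class, with 127 steps counted, the median shift is -4.5 kcal/mol and eight of ten fall between -5.7 kcal/mol and -3.3 kcal/mol; this step is not among those counted; it lies over that span. With a further step of this class in hand, its reaction energy at B3LYP-D3(BJ)/def2-SVP less 4.5 kcal/mol stands for the one at ωB97M-V/def2-TZVP, usually to within 1.2 kcal/mol, as far as that span reaches from the median; that margin is on the change of level alone. Worked on this step, -22.6 kcal/mol less 4.5 kcal/mol makes -27.1 kcal/mol, against -25.7 kcal/mol at ωB97M-V/def2-TZVP; the two values lie 1.4 kcal/mol apart, outside the margin; without the median shift the two values lie 3.1 kcal/mol apart.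

How often such an estimate holds was counted on some computed cases of the class; for further cases it may hold less often.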